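The forecaster thought first of the sulfur in one molecule and of the carbon that carries the bromine in the other. The step as drawn is `C[S:2]Cc1ccco1.CCC[CH2:4][Br:8]>>CCC[CH2:4][S@@+:2](C)Cc1ccco1.[Br-:8]`. The step drawn here, read from left to right, is a bimolecular alkylation of a sulfide by an alkyl halide to a sulfonium salt. Partner A is `C[S:2]Cc1ccco1`, which bears S2, and partner B is `CCC[CH2:4][Br:8]`, which bears C4 and Br8.

Before any number, the drawn molecules can be read plainly. S2 is bonded to a methyl group and to a methylene that leads on to the furan ring. That ring has five ring atoms, one of them oxygen. C4 is the end carbon of a straight chain of four carbons, and it carries Br8. S2-C4 forms and C4-Br8 breaks; the sulfur ends with three carbon neighbours and a positive charge, and the bromine leaves as bromide.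

The forecaster reasoned that S2 would come in at C4 from the side opposite the bromine. It expected charge to be created from two neutral partners. The forecaster argued that the barrier would still carry the cost of bringing the partners together. That cost should include stretching the carbon-bromine bond while the new bond was only partly made. The methyl group on S2 should pose no obstacle to the approach, and the furan ring should hardly get in the way either. The furan oxygen was thought to temper the sulfur slightly. The straight chain behind C4 should offer little resistance, and bromide should leave readily. The forecaster inferred its figure for the barrier from these points. For the transition state the forecaster pictured a central structure. It reasoned that sulfur and bromine would both be soft and of comparable bond strength to carbon. Neither bond should dominate on those terms. The forecaster expected the two partial bonds to come out at one and the same length.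

Now the computed path. The path runs in one stage, and its saddle point has a single imaginary frequency of 359i cm-1. In the motion along that mode, of the stretching of the two forming and breaking bonds in the imaginary mode, S2-C4 makes up 54%.

Start with the attacking sulfur: the optimised structure has S2-C4 at 2.54 Å at the transition state. The forecast of 2.45 Å for S2-C4 was 0.09 Å too short, which counts as a hit. Next comes the leaving bromine. The path opens with C4-Br8 at 2.00 Å at the reactant end of the path, and the saddle point has C4-Br8 at 2.58 Å at the transition state. The forecast of 2.45 Å for C4-Br8 was 0.13 Å too short, which counts as a hit. The three reacting atoms there make an angle S2-C4-Br8 of 159° at the transition state. Out in the sulfonium cation the calculation has S2-C4 at 1.84 Å at the product end of the path.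

Lengths alone leave open how far each bond has changed, and a chemist wants that too. Here bond orders are Wiberg bond orders in the IAO basis and charges are IAO charges, at B3LYP-D3(BJ)/ma-def2-SVP (with p functions on hydrogen). The saddle point carries a bond order of 0.36 for S2-C4 at the transition state beside a bond order of 0.43 for C4-Br8. S2-C4 has covered 37% of the way to its product bond order, and C4-Br8 has covered 55% of the way to its product bond order. On average the two forming and breaking bonds stand at 46% of their change in bond order, with a synchronicity of 0.81 at the transition state. The blind forecast that the transition state would be central holds: the transition state is central.

The atoms tell their part through their charges. For sulfur, set S2 with a charge of 0.04 e at the reactant end of the path beside S2 with a charge of 0.24 e at the transition state. For carbon, the pair is C4 with a charge of -0.23 e at the reactant end of the path and C4 with a charge of -0.10 e at the transition state. For bromine, the pair is Br8 with a charge of -0.16 e at the reactant end of the path and Br8 with a charge of -0.66 e at the transition state. Between the molecules, partner A has given up 0.30 e of charge at the transition state, and partner B has taken up 0.30 e of charge at the transition state.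

Energy comes next, and with it the terms of the count: energies are given in free energy (low modes after Grimme, 1 M) at PBE0-D3(BJ)/def2-TZVP//B3LYP-D3(BJ)/ma-def2-SVP (with p functions on hydrogen) in a conductor-like polarizable continuum model of acetonitrile, unless something else is named, and a barrier is counted from the complex of the two partners; the geometries were optimised in that medium too. How is the cost of reaching the saddle point shared between the two molecules? The electronic distortion energy of partner B at B3LYP-D3(BJ)/ma-def2-SVP (with p functions on hydrogen) in a conductor-like polarizable continuum model of acetonitrile, 22.6 kcal/mol, is larger than that of partner A, 0.9 kcal/mol. Against that stands an electronic interaction energy of -12.7 kcal/mol between the two distorted partners at the transition state at B3LYP-D3(BJ)/ma-def2-SVP (with p functions on hydrogen) in a conductor-like polarizable continuum model of acetonitrile. The 0.9 kcal/mol of electronic energy to distort partner A, the 22.6 kcal/mol of electronic energy to distort partner B and the electronic interaction energy of -12.7 kcal/mol between them add up to the barrier of 10.8 kcal/mol in electronic energy above the separated molecules at B3LYP-D3(BJ)/ma-def2-SVP (with p functions on hydrogen) in a conductor-like polarizable continuum model of acetonitrile.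

Over the step as a whole, the calculation gives a reaction energy in free energy (low modes after Grimme, 1 M) between the minima at the two ends of the path at PBE0-D3(BJ)/def2-TZVP//B3LYP-D3(BJ)/ma-def2-SVP (with p functions on hydrogen) in a conductor-like polarizable continuum model of acetonitrile that comes to -5.9 kcal/mol. The figure a synthetic chemist reads for the climb itself is a barrier in free energy (low modes after Grimme, 1 M) above the complex of the two partners at PBE0-D3(BJ)/def2-TZVP//B3LYP-D3(BJ)/ma-def2-SVP (with p functions on hydrogen) in a conductor-like polarizable continuum model of acetonitrile that comes to 19.4 kcal/mol. The blind forecast of 24.0 kcal/mol for the barrier in free energy (low modes after Grimme, 1 M) above the complex of the two partners at PBE0-D3(BJ)/def2-TZVP//B3LYP-D3(BJ)/ma-def2-SVP (with p functions on hydrogen) in a conductor-like polarizable continuum model of acetonitrile was 4.6 kcal/mol too high.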